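The question is what this step does to its bonds and how its reaction energy is to be corrected: `C[C:2]1=[CH:5][CH2:10][S:8](=O)(=O)[CH2:9][CH:7]=[C:6]1C=O>>C/[C:2]([CH:5]=[CH2:10])=[C:6](\C=O)[CH:7]=[CH2:9].O=[S:8]=O`. The bonds to be broken are C10-S8 and C9-S8, the two links that hold S8 in the ring. As drawn, from left to right, this step is a cheletropic loss of sulfur dioxide from a 2,7-dihydrothiepine 1,1-dioxide to a hexa-1,3,5-triene whose middle double bond is cis along the chain. In the triene that forms, the chain runs cis through the middle double bond, so the two other groups on that bond, one of them a methyl group, stand cis to each other; whether the bond is labelled E or Z depends only on the priority ranks of its groups. On the reactant side stands one molecule, a seven-membered ring of six carbon atoms and one sulfur atom. S8 carries two doubly bonded oxygen atoms, and C10 and C9, the carbons tied to it, are both methylene groups. The product side holds two molecules: the open-chain triene and sulfur dioxide, which keeps S8 and both its oxygen atoms. Every bond that is new in the drawing is a second bond between carbons already joined. C10-C5 rises to a double bond, and C7-C9 rises to a double bond. C5-C2 drops to a single bond, and C6-C7 drops to a single bond. C2-C6 rises to a double bond and becomes the middle double bond of the triene. C10 and C9 are the two methylene ends of the chain. C5 and C7 each carry a single hydrogen atom. C2 bears the methyl group and C6 the aldehyde group. No atom on either side carries a formal charge. The geometries, the harmonic frequencies and the energies all come from one level, B3LYP-D3(BJ)/def2-SVP in the gas phase; throughout this class one molecule becomes two; each reaction energy is the difference between the separate, relaxed molecules of the two sides: what the product side has, less what the reactant side has; free energies are for ideal gases at 298.15 K, each species at 1 atm. A correction of -18.2 kcal/mol leads from this step's reaction energy of 18.0 kcal/mol in electronic energy to -0.2 kcal/mol in free energy. One molecule ends as two, so vibration has turned into free motion: the entropy term alone comes to -15.5 kcal/mol; the rest of the correction, -2.7 kcal/mol, is zero-point energy and thermal enthalpy. Taking every class together, over 8,144 computed steps in which one molecule becomes two, none larger than 24 non-hydrogen atoms, the median of the corrections is -15.1 kcal/mol and four in five fall between -17.1 kcal/mol and -13.3 kcal/mol; for a step whose class is not counted, that gives: electronic reaction energy less 15.1 kcal/mol, margin 2.0 kcal/mol. That margin comes from the steps counted, most of which lose a small molecule, and does not hold for every class: many steps that split a molecule take off about 18 kcal/mol. The 137 steps counted for this class have their median correction at -18.0 kcal/mol, and four in five of the corrections lie between -18.7 kcal/mol and -17.6 kcal/mol; the step told here stands inside that range. For a further step of the class: take 18.0 kcal/mol off its electronic reaction energy to obtain the one in free energy; margin 0.7 kcal/mol, as far as that range reaches from the median; a margin here is on the correction alone, not on the reaction energy's own accuracy. The coarser rule, worked on this step, gives 2.9 kcal/mol where the calculation has -0.2 kcal/mol: 3.1 kcal/mol apart, outside the coarser rule's margin of 2.0 kcal/mol. By the class's rule the estimate is 18.0 kcal/mol less 18.0 kcal/mol, or 0.0 kcal/mol: a gap of 0.2 kcal/mol to the computed -0.2 kcal/mol, inside that rule's margin of 0.7 kcal/mol; the nearer estimate is the class's. This step's electronic reaction energy is better taken from ωB97M-V/def2-TZVP, which on the same geometries gives +26.4 kcal/mol. In free energy that makes +8.2 kcal/mol, which is uphill, not downhill.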